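`FC(F)(F)c1cccc(/[C:8]([CH3:9])=[CH:7]/[CH:1]=[O:5])c1>>FC(F)(F)c1cccc([C:8](=[CH2:9])/[CH:7]=[CH:1]\[OH:5])c1`

`CC/[C:8]([CH3:9])=[CH:7]/[CH:1]=[O:5]>>CC[C:8](=[CH2:9])/[CH:7]=[CH:1]\[OH:5]`

Taken from left to right as drawn, the one reaction is a [1,5] sigmatropic shift of hydrogen from a methyl group, cis to the carbonyl group, to the oxygen of an enone or enal, giving a dienol and so is the other.

The same five heavy atoms and one hydrogen carry the change in both reactions: O5, C1, C7, C8, C9 and H9. On the left-hand side of the 3-(trifluoromethyl)phenyl member and of the ethyl member alike stands an enal: an aldehyde carbon C1 bearing O5, tied to C7, with C7 double-bonded to C8, and on C8 a methyl group whose carbon is C9 and which holds H9. On the right-hand side of both stands a dienol. The bookkeeping between the two sides is the same for both. The H9-O5 bond forms, giving a hydroxyl group. The H9-C9 bond breaks. C9-C8 rises to a double bond, which makes C9 a methylene end. C7-C1 rises to a double bond. C8-C7 drops to a single bond. C1-O5 drops to a single bond.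

The one group that changes is the other substituent on C8. In the 3-(trifluoromethyl)phenyl member it is a benzene ring, with the trifluoromethyl group meta to the ring carbon bonded to C8. In the ethyl member it is an ethyl group, bonded to C8 through its methylene carbon. On both sides of each reaction this group sits directly on C8, an atom whose bonds change, and the trifluoromethyl group and the end methyl of the ethyl group lie further off.

Lower means more negative or less positive, and a lower member is named only where the two differ by more than 1.0 kcal/mol; reactants and products keep their gas-phase structures, and the solvent model is applied to these in a single-point calculation; the level B3LYP-D3(BJ)/def2-SVP and electronic energy are common to the four reaction energies; for both members the reaction energy is taken between the reactant and the product, each at its lowest located minimum, right-hand side less left-hand side.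

For the reaction energy in the gas phase the calculation returns 9.0 kcal/mol for the 3-(trifluoromethyl)phenyl member and 10.7 kcal/mol for the ethyl member, so that the 3-(trifluoromethyl)phenyl member lies 1.7 kcal/mol lower.

The 3-(trifluoromethyl)phenyl member has a reaction energy of 9.4 kcal/mol in a conductor-like polarizable continuum model of toluene, the ethyl member one of 11.0 kcal/mol; the difference comes to 1.6 kcal/mol, and the lower value belongs to the 3-(trifluoromethyl)phenyl member.

On paper, the ethyl member's reaction forwards and the 3-(trifluoromethyl)phenyl member's backwards add up to an exchange, whose energy is the ethyl member's reaction energy less the 3-(trifluoromethyl)phenyl member's.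

As the medium changes, the 3-(trifluoromethyl)phenyl member's reaction energy shifts by +0.4 kcal/mol, the ethyl member's by +0.3 kcal/mol; that takes the difference from +1.7 kcal/mol to +1.6 kcal/mol: a change of 0.1 kcal/mol.

Within the class (75 counted pairs from 67 reactions), one reaction energy shifts by 0.3 kcal/mol and a pair's difference by 0.1 kcal/mol (median sizes); in eight pairs out of ten the difference changes by 0.3 kcal/mol at most; a lower member is named in the gas phase in 44 pairs; in the conductor-like model of toluene that member stays lower in 42, gives way in none, and the call is too close in 2; this pair was itself counted.

Looking ahead to the next pair of this class, take the difference as it stands in the gas phase and use that value in the conductor-like model of toluene: eight pairs out of ten stay within 0.3 kcal/mol; the ranking is kept in 42 of 44 ranked pairs; one reaction energy alone shifts by 0.3 kcal/mol in the median, at least double the 0.1 kcal/mol of a difference; the 0.3 kcal/mol reflects how the differences scatter, not how accurate the continuum model is.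

Carried over unchanged, this pair's difference would be off by 0.1 kcal/mol, within the 0.3 kcal/mol allowed; the 3-(trifluoromethyl)phenyl member stays the lower member, in the gas phase and in the conductor-like model of toluene.

How often such an estimate holds was counted on some computed cases of the class; for further cases it may hold less often.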